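Note to self: start with what sits on the reacting atoms as drawn. In formamide, `N[CH:9]=O`, C9 is the carbonyl carbon, and it carries the amino group, the carbonyl oxygen and H9. The partner, `O=C1O[NH:4][C:6]1=O`, is a four-membered ring of two carbons, one nitrogen and one oxygen. C6 is a carbonyl carbon of that ring, bonded to N4 and to the second carbonyl carbon. N4 carries one hydrogen and is bonded to C6 and to the ring oxygen. The product as drawn: `N[C:9](=O)[NH:4]OC(=O)[CH:6]=O`. Sorted by what happens to the bonds, this step stands with steps that start from two molecules, from a public data set, recomputed at one level, in which likewise a carbon-hydrogen bond forms, a carbon-nitrogen bond forms, a carbon-hydrogen bond breaks and a carbon-nitrogen bond breaks. The sorting looks at the changing bonds and at which of them share an atom, at nothing beyond in the molecules; the members hold up to 9 non-hydrogen atoms.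

Now the step on these labels. H9 starts on C9 and ends on C6: C9-H9 breaks and C6-H9 forms. N4 starts on C6 and ends on C9: N4-C6 breaks and N4-C9 forms. At the saddle point, C6, H9, C9 and N4 make up a ring of four atoms. What comes out is an open chain, with the four-membered ring of the partner gone. C9 now bears the amino group, its carbonyl oxygen and N4. C6 is now an aldehyde carbon, bearing the former H9, its carbonyl oxygen and the neighbouring carbonyl carbon. N4 now bears C9, its hydrogen and the oxygen.

In this class two molecules meet at the saddle point; its barriers here are measured from the separated molecules, at B3LYP-D3(BJ)/def2-SVP, on that level's own geometries and harmonic frequencies, each gas ideal at 1 atm, 298.15 K. To the electronic barrier are added the changes in zero-point energy and thermal enthalpy and the entropy term, which is minus the temperature times the change in entropy. The electronic barrier of this step, 50.3 kcal/mol, becomes 61.1 kcal/mol in free energy: the correction amounts to +10.8 kcal/mol. The entropy term alone comes to +12.8 kcal/mol: at the saddle point two molecules move as one unit, and free motion has turned into vibration. Four in five of 60 counted steps of the class show a correction from +8.1 kcal/mol to +12.3 kcal/mol, median +11.3 kcal/mol; this step's correction lies inside that range. The rule to carry over: electronic barrier plus 11.3 kcal/mol gives the barrier in free energy, within 3.2 kcal/mol for at least four in five counted steps. For this step the sum is 61.6 kcal/mol, the computed barrier 61.1 kcal/mol: a gap of 0.5 kcal/mol, inside the margin. B3LYP-D3(BJ)/def2-SVP puts this step's electronic barrier too low: on the same geometries ωB97M-V/def2-TZVP gives 58.9 kcal/mol.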